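Which groups sit on or next to the reacting atoms of `[CH:1]#[N+:9][NH-:4].Clc1ccccc1C[C:8]#[CH:5]>>Clc1ccccc1C[c:8]1[cH:1][n:9][nH:4][cH:5]1`?

The step drawn here, read from left to right, is a 1,3-dipolar cycloaddition of a nitrile imine to an alkyne.

What does the nitrile imine carry? C1 bears one hydrogen and is triple-bonded to N9, which has a positive formal charge. N9 is bonded to N4, which bears one hydrogen and a negative formal charge.

How do the two ends of the alkyne differ? C5 is the terminal carbon and bears one hydrogen. C8 bears a methylene group, and this methylene links it to a benzene ring with a chlorine ortho to that link.

Which bonds change between the labelled atoms? C1-C8 forms, and N4-C5 forms. C1-N9 and C8-C5 are drawn as triple bonds on the left and as ring bonds on the right.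

What is the product? It is a neutral five-membered ring with the atoms in the sequence C8, C1, N9, N4, C5. Its two nitrogens are neighbours, and the methylene link stands on C8, between C1 and C5.

Barriers are heights above the separated molecules; the structures are the gas-phase ones throughout, and a solvent model is laid on them in single-point calculations; all barriers rest on electronic energies from B3LYP-D3(BJ)/def2-SVP.

This step's barrier stands at 6.0 kcal/mol in the gas phase and at 8.6 kcal/mol in a conductor-like polarizable continuum model of acetonitrile: a change of +2.6 kcal/mol.

Looking at all 341 counted steps of this class, the median shift of the barrier is +2.1 kcal/mol; eight of ten lie between +1.3 kcal/mol and +3.1 kcal/mol; this step belongs to those counted and lies within that span.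

For a further step that belongs to this class, its barrier in the gas phase plus 2.1 kcal/mol stands for the one in the conductor-like model of acetonitrile, plus or minus 1.0 kcal/mol (so far does the span reach from its median); no error of a continuum model is in that margin, only the spread of the shift.

For the step at hand, 6.0 kcal/mol plus 2.1 kcal/mol gives 8.1 kcal/mol, while the conductor-like model of acetonitrile gives 8.6 kcal/mol, so that 0.5 kcal/mol lies between the two, inside the margin; with nothing added the gap would be 2.6 kcal/mol.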